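Start with the substrate and what sits on the reacting carbons, in the step `c1ccc([C:1](/[CH:6]=[CH:9]/COC[CH:8]=[CH2:2])=[CH2:5])nc1>>c1ccc([C:1]2=[CH:6][C@H:9]3COC[C@@H:8]3[CH2:2][CH2:5]2)nc1`. A pyridine ring sits on C1, joined through the carbon next to the ring nitrogen. C1 also holds the terminal methylene carbon C5 and the alkene carbon C6. C6 is double-bonded to C9. A methylene, an ether oxygen and a second methylene link C9 to the vinyl group made of C8 and C2. That tether ties C9 to C8, two of the carbons that have to meet.

Reading across to the product, C9-C8 forms and C5-C2 forms. C1-C5 drops to a single bond, C9-C6 drops to a single bond, C8-C2 drops to a single bond, and C6-C1 rises to a double bond. The product has a six-membered carbon ring with a five-membered ether ring fused to it, and the pyridine ring stays on the new ring alkene. The step drawn here, read from left to right, is an intramolecular Diels-Alder reaction.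

The saddle point and the minima on both sides were optimised at B3LYP-D3(BJ)/def2-SVP. The two other levels, M06-2X/6-311+G(d,p) and PBE0-D3(BJ)/def2-TZVP, are single points on those structures. A chemist planning this step has plain questions. How high is the barrier? How much does that number differ from one level to the next? What is the reaction energy at each level?

Energies are given in electronic energy at B3LYP-D3(BJ)/def2-SVP in the gas phase, unless something else is named, and a barrier is counted from the reactant at its lowest located minimum. Take the differences between levels ahead of the barriers. In electronic energy in the gas phase, the change from B3LYP-D3(BJ)/def2-SVP to M06-2X/6-311+G(d,p)//B3LYP-D3(BJ)/def2-SVP raises the barrier, counted from the reactant at its lowest located minimum, by 4.2 kcal/mol. For the remaining level, in electronic energy in the gas phase, the change from B3LYP-D3(BJ)/def2-SVP to PBE0-D3(BJ)/def2-TZVP//B3LYP-D3(BJ)/def2-SVP moves the barrier, counted from the reactant at its lowest located minimum, by 0.9 kcal/mol, which counts as about the same. Turning to the barriers themselves, keeping the structures of the saddle point and of the minima on both sides as B3LYP-D3(BJ)/def2-SVP gave them, the barrier in electronic energy above the reactant at its lowest located minimum in the gas phase is 18.4 kcal/mol at B3LYP-D3(BJ)/def2-SVP, 22.6 kcal/mol at M06-2X/6-311+G(d,p) and 17.4 kcal/mol at PBE0-D3(BJ)/def2-TZVP.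

Now the energy of the whole step. From substrate to fused product, the calculation gives a -37.7 kcal/mol reaction energy in electronic energy between the separate, relaxed molecules of the two sides at B3LYP-D3(BJ)/def2-SVP in the gas phase. Next comes a -37.8 kcal/mol reaction energy in electronic energy between the separate, relaxed molecules of the two sides at M06-2X/6-311+G(d,p)//B3LYP-D3(BJ)/def2-SVP in the gas phase. Last comes a -43.7 kcal/mol reaction energy in electronic energy between the separate, relaxed molecules of the two sides at PBE0-D3(BJ)/def2-TZVP//B3LYP-D3(BJ)/def2-SVP in the gas phase.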